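`C[C:1](=[O:4])[C:8](C)(N)[C:2](C)=O>>C/[C:1]([O:4][C:2](C)=O)=[C:8](/C)N`

Between the bond from the quaternary carbon to its departing acetyl carbon and the bond from that acetyl carbon to the neighbouring ketone oxygen, which has come furthest at the transition state?

The reactant `C[C:1](=[O:4])[C:8](C)(N)[C:2](C)=O` is a diketone whose central carbon bears a methyl group, an amino group and two acetyl groups. The product `C/[C:1]([O:4][C:2](C)=O)=[C:8](/C)N` is an enol acetate with the amino group on the alkene. C2-O4 forms and C2-C8 breaks, and the reacting atoms close a ring of four atoms at the transition state.

The Wiberg bond orders (IAO basis, at B3LYP-D3(BJ)/def2-SVP) of the bonds that change, each at the reactant end of the path, at the transition state and at the product end: C2-O4 0.02, 0.33, 1.06; C2-C8 0.90, 0.08, 0.02; C1-C8 0.90, 1.13, 1.71; C1-O4 1.86, 1.06, 0.93. Of the two bonds at the migrating acetyl carbon C2, at the transition state C2-C8, which breaks, has gone through 93% of its change in bond order, the most among the bonds that form or break, and C2-O4, which forms, through 30%, the least.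

Again reactant end, transition state, product end of the path: the labelled atoms' IAO charges, at B3LYP-D3(BJ)/def2-SVP, in e: C2 0.37, 0.41, 0.52; C8 0.05, 0.19, 0.10; C1 0.38, 0.18, 0.10; O4 -0.41, -0.60, -0.33. O4 is the carbonyl oxygen of the acetyl group that stays on the central carbon, and it becomes the bridging oxygen of the ester; O4 is more negative at the transition state than at either end of the path: by 0.19 e than at the reactant end, by 0.27 e than at the product end. C1 is the carbonyl carbon attached to O4, drawn as an alkene carbon in the product, and among the labelled atoms C1 and O4 have become more negative on the way to the transition state, by 0.20 e and 0.19 e, more than any other. C8 is the central carbon that carries the amino group and a methyl group, and among the labelled atoms C8 has become more positive by 0.14 e on the way to the transition state, more than any other.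

The Wiberg orders of an atom's own changing bonds, summed at the reactant end of the path, then at the transition state, then at the product end: O4 (C2-O4 and C1-O4): 1.88, 1.39, 1.99, with its lowest value at the transition state; C1 (C1-C8 and C1-O4): 2.76, 2.19, 2.64, with its lowest value at the transition state; C8 (C2-C8 and C1-C8): 1.80, 1.21, 1.73, with its lowest value at the transition state. Where a labelled atom with two or more changing bonds is more negative at the transition state than at either end of the path, the sum of these bonds' orders is lowest at the transition state, by 0.10 or more against both ends, in 95 of every 100 such atoms in the steps computed for this set as this one was, neither lowest nor highest by that much in 5, and highest in 0; O4 belongs to the 95 with the lowest sum at the transition state.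

For the transfer of the acetyl group from carbon to oxygen through the ring of four atoms, the calculation gives a 55.3 kcal/mol barrier in electronic energy above the minimum at the reactant end of the path at ωB97M-V/def2-TZVP//B3LYP-D3(BJ)/def2-SVP in the gas phase.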